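`C[C:5]1=[C:3](c2ccccc2)[C@@H:8]2[O:9][C:10](=O)[C@@:6]1(F)[CH:4]=[CH:11]2>>O=[C:10]=[O:9].C[c:5]1[c:6](F)[cH:4][cH:11][cH:8][c:3]1-c1ccccc1`

`CO[C:3]1=[C:5](C)[C@@:6]2(F)[C:10](=O)[O:9][C@@H:8]1[CH:11]=[CH:4]2>>O=[C:10]=[O:9].CO[c:3]1[cH:8][cH:11][cH:4][c:6](F)[c:5]1C`

The pair shown is made of two reactions of a single class: each time, from left to right as drawn, a retro-Diels-Alder loss of carbon dioxide from the bicyclic adduct of a 2-pyrone and an alkyne.

The phenyl member and the methoxy member differ in one group: C3 carries a phenyl ring in the phenyl member and a methoxy group, bound through its oxygen, in the methoxy member. On the left-hand side of each reaction stands one bicyclic molecule. Its bridgeheads are C6, which bears fluorine, and C8, which bears hydrogen, and three bridges span them: the C5-C3 double bond, with a methyl group on C5; the C4-C11 double bond; and the ester link of C10 and O9, with a carbonyl oxygen on C10. On the right-hand side stand two molecules: carbon dioxide and a benzene ring built from C3, C5, C6, C4, C11 and C8. Two bonds break, C6-C10 and C8-O9, and no pair of atoms becomes newly bonded. O9-C10 rises to a double bond in carbon dioxide. C6-C4, C6-C5, C11-C8 and C8-C3 gain double-bond character in the ring, where C4-C11 and C5-C3 are ring bonds as well. On the left-hand side the varied group stands on a carbon of the C5-C3 double bond: C3 is next to C8, one end of the breaking C8-O9 bond, and two bonds away from C6, one end of the breaking C6-C10 bond. On the right-hand side the group stands on the ring carbon C3, between C5 and C8.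

Structures are not part of the comparison: reactants and products are those optimised at B3LYP-D3(BJ)/def2-SVP for both levels; neither the kind of energy nor the medium changes: each number is an electronic reaction energy in the gas phase; both reaction energies are defined alike: the difference between the separate, relaxed molecules of the two sides, with the left-hand side subtracted; two reaction energies within 1.0 kcal/mol of each other are too close to call; otherwise the more negative one is named as the lower.

The reaction energies at M06-2X/def2-TZVP are -46.2 kcal/mol (the phenyl member) and -52.7 kcal/mol (the methoxy member): the methoxy member is lower in reaction energy by 6.5 kcal/mol.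

For the reaction energy at ωB97M-V/def2-TZVP the calculation returns -43.7 kcal/mol for the phenyl member and -49.7 kcal/mol for the methoxy member; the two differ by 6.0 kcal/mol, with the methoxy member the lower.

Subtracting the phenyl member's reaction energy from the methoxy member's gives the energy of a formal exchange: the methoxy member's reaction forwards, the phenyl member's backwards.

From M06-2X/def2-TZVP to ωB97M-V/def2-TZVP, +2.5 kcal/mol is the shift of the phenyl member's reaction energy and +3.0 kcal/mol that of the methoxy member's; the difference reads -6.5 kcal/mol at M06-2X/def2-TZVP and -6.0 kcal/mol at ωB97M-V/def2-TZVP and so changes by 0.5 kcal/mol.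

For this class the count runs over 329 pairs, which draw on 247 reactions: a pair's difference changes by a median of 0.2 kcal/mol, against 2.7 kcal/mol for a reaction energy alone, both as sizes; in eight pairs out of ten the change is 0.3 kcal/mol or less; for the 245 pairs that can be ranked at M06-2X/def2-TZVP, the ranking at ωB97M-V/def2-TZVP is the same in 231, reversed in none and too close to call in 14; the pairs counted for the class include this pair.

Looking ahead to the next pair of this class, the difference at M06-2X/def2-TZVP serves as the estimate at ωB97M-V/def2-TZVP, to within 0.3 kcal/mol eight times out of ten; the lower member stays the lower in 231 of 245 pairs that can be ranked; single reaction energies are shifted at least twice as much, 2.7 kcal/mol against 0.2 kcal/mol in the median; what is measured is the change of level, not the error of either level.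

The rule, applied to this pair, misses by 0.5 kcal/mol, outside the 0.3 kcal/mol allowed; the ranking is the same both times: the methoxy member lies lower at M06-2X/def2-TZVP and at ωB97M-V/def2-TZVP.

How often such an estimate holds was counted on some computed cases of the class; for further cases it may hold less often.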